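Two bonds change hands in this rearrangement, read off `C[c:2]1[cH:4][n:1][cH:9][n:5]1O>>C/[C:2]([CH:4]1[N:1]=[CH:9]1)=[N:5]\O`. The starting material is a five-membered ring with two nitrogens, one of them bearing a hydroxyl group, and a methyl group on the neighbouring carbon. The product is an oxime carrying a three-membered ring of two carbons and one nitrogen. C9-C4 forms and N5-C9 breaks.

Bond by bond, the Wiberg order (IAO basis, at B3LYP-D3(BJ)/def2-SVP) at the reactant end of the path, then at the transition state, then at the product end: C9-C4 0.03, 0.46, 0.98; N5-C9 1.21, 0.37, 0.02; C2-C4 1.54, 1.37, 1.02; C4-N1 1.30, 0.87, 0.88; N5-C2 1.17, 1.44, 1.80; C9-N1 1.57, 1.98, 1.96.

N5-C9 joins the hydroxyl-bearing nitrogen to the ring carbon that lies between the two nitrogens, and C9-C4 closes the small ring from that same carbon. In the calculation, among the bonds that form or break the one furthest along at the transition state is N5-C9, which breaks, at 70% of its change in bond order; the one least far along is C9-C4, which forms, at 46%. The synchronicity at the transition state is 0.79: it is counted only over the bonds that form or break (C9-C4 and N5-C9), not over those that only change their order, and 1 would mean that all of them have gone through the same share of their change in bond order.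

In e, and once more in the order reactant end of the path, transition state, product end, the labelled atoms bear these IAO charges, at B3LYP-D3(BJ)/def2-SVP: C4 -0.10, -0.12, -0.06; C2 0.03, 0.09, 0.09; N5 0.08, -0.13, -0.08; C9 0.02, 0.12, 0.04; N1 -0.31, -0.24, -0.24.

N5 is the nitrogen that holds the hydroxyl group throughout; it starts as a ring member and ends as the oxime nitrogen, next to the methyl-bearing carbon C2. According to the computed charges, the largest shift toward negative charge among the labelled atoms on the way to the transition state is N5's: 0.21 e. Taken together, the labelled atoms bear more charge, whatever its sign, at the transition state than at either end of the path. Reactant end of the path, transition state, product end: in that order, the sum of the Wiberg orders of the changing bonds that end at one atom: N5 (N5-C9 and N5-C2): 2.38, 1.81, 1.82, the transition state's neither the lowest nor the highest of the three by as much as 0.10.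

Opening the five-membered ring at N5-C9 and closing the three-membered one at C9-C4 happen in the same step, and for that step the calculation finds a 97.1 kcal/mol barrier in electronic energy above the minimum at the reactant end of the path at ωB97M-V/def2-TZVP//B3LYP-D3(BJ)/def2-SVP in the gas phase.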